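Let us put the step on the board: `COC(=O)[C:7]#[N+:3][N-:1]C.CCCC[C:2]#[CH:6]>>CCCC[c:2]1[c:7](C(=O)OC)[n:3][n:1](C)[cH:6]1`. Two bonds have to be made, C7-C2 and N1-C6, and the drawing shows nothing that breaks outright. C7-N3 is drawn as a triple bond on the left, with the formal plus charge on N3 and the formal minus charge on N1, and C2-C6 is the triple bond of the alkyne. C7 carries the ester group, C2 the butyl chain, N1 the methyl group and C6 its hydrogen. Joining C7 to C2 and N1 to C6 closes a five-membered ring, so C7-N3, N3-N1 and C2-C6 end up as ring bonds.

The step drawn here, read from left to right, is a 1,3-dipolar cycloaddition of a nitrile imine to an alkyne.

We want to talk about the barrier of this step, so we ask what that phrase means. How high is it? In which kind of energy do we quote it? From which starting point do we count? Does the number move when we change either choice?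

Unless something else is named, barriers are counted from the separated molecules and given in electronic energy, in the gas phase, at ωB97M-V/def2-TZVP//B3LYP-D3(BJ)/def2-SVP. The calculation gives this saddle point a barrier of 9.1 kcal/mol at ωB97M-V/def2-TZVP//B3LYP-D3(BJ)/def2-SVP in the gas phase, in electronic energy, above the separated molecules.

Now we walk through the kinds of energy, one rung at a time. Our next rung is a barrier of 9.6 kcal/mol at ωB97M-V/def2-TZVP//B3LYP-D3(BJ)/def2-SVP in the gas phase, in electronic energy with zero-point energy, above the separated molecules. The rung behind it is a barrier of 9.4 kcal/mol at ωB97M-V/def2-TZVP//B3LYP-D3(BJ)/def2-SVP in the gas phase, in enthalpy, above the separated molecules.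

The free energy of activation is the difference in Gibbs free energy between the transition state, with its motion along the reaction coordinate removed, and the starting point of the count.

Our third rung is a barrier of 22.0 kcal/mol at ωB97M-V/def2-TZVP//B3LYP-D3(BJ)/def2-SVP in the gas phase, in free energy (harmonic, 1 atm), above the separated molecules. Changing the standard state brings us to a barrier of 20.1 kcal/mol at ωB97M-V/def2-TZVP//B3LYP-D3(BJ)/def2-SVP in the gas phase, in free energy (harmonic, 1 M), above the separated molecules. Then the low modes get their own treatment, and the computed value is a barrier of 23.0 kcal/mol at ωB97M-V/def2-TZVP//B3LYP-D3(BJ)/def2-SVP in the gas phase, in free energy (low modes after Grimme, 1 atm), above the separated molecules. With the standard state changed once again, we arrive at a barrier of 21.1 kcal/mol at ωB97M-V/def2-TZVP//B3LYP-D3(BJ)/def2-SVP in the gas phase, in free energy (low modes after Grimme, 1 M), above the separated molecules.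

Now the zero. The two molecules also form a complex, and that minimum stands at the reactant end of the path. Counted from there, the saddle point has a barrier of 13.3 kcal/mol at ωB97M-V/def2-TZVP//B3LYP-D3(BJ)/def2-SVP in the gas phase, in electronic energy, above the complex of the two partners. The same zero in free energy yields a barrier of 14.9 kcal/mol at ωB97M-V/def2-TZVP//B3LYP-D3(BJ)/def2-SVP in the gas phase, in free energy (low modes after Grimme, 1 M), above the complex of the two partners.

How far apart do the two zeros lie? Counted from the complex of the two partners the barrier in electronic energy at B3LYP-D3(BJ)/def2-SVP in the gas phase is 6.3 kcal/mol higher than counted from the separated molecules. The depth of the complex is no sharp number here: in a double-zeta basis close partners borrow each other's basis functions, and that lowers both the complex and the transition state by a few kcal/mol against the separated molecules.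

Where does the step lead? The step shows a -106.5 kcal/mol reaction energy at B3LYP-D3(BJ)/def2-SVP in the gas phase, in electronic energy, between the minima at the two ends of the path. The path has a -110.3 kcal/mol reaction energy at ωB97M-V/def2-TZVP//B3LYP-D3(BJ)/def2-SVP in the gas phase, in electronic energy, between the minima at the two ends of the path.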